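Take the bonds that have to be made and broken in `C/C(C1CCC1)=[C:2]1\[CH2:4][C:6](=O)[O:8]1>>CC(C1CCC1)=[C:2]=[O:8].O=[C:6]=[CH2:4]`: C4-C2 and C6-O8 break, no new link between two atoms appears, and C4-C6 and O8-C2 each rise to a double bond. The step drawn here, read from left to right, is a [2+2] cycloreversion of a 4-alkylidene beta-lactone to two ketenes.

What are you looking at on the left? The reactant `C/C(=[C:2]1\[CH2:4][C:6](=O)[O:8]1)C1CCC1` has a ring of four atoms, and if you walk round it you meet C2, C4, C6 and O8, with O8 joined back to C2. Now, what does each of these atoms carry? C2 has its two ring bonds, to C4 and to O8, and a carbon-carbon double bond pointing out of the ring. The far carbon of that double bond has no label and bears a methyl group and a cyclobutyl group. C4 is a methylene carbon with two hydrogens, between C2 and C6. C6 is a carbonyl carbon, with a double bond to an oxygen outside the ring and a single bond to O8. O8 is the ring oxygen.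

Where do the two breaking bonds lie? Opposite each other: C4-C2 and C6-O8 share no atom, and the ring is cut into two pairs of atoms, C4 with C6 and O8 with C2.

What comes out? You get `CC(=[C:2]=[O:8])C1CCC1`, where C2 now bears double bonds to O8 and to the carbon with the methyl and cyclobutyl groups, and `[CH2:4]=[C:6]=O`, where C6 bears double bonds to C4 and to its oxygen, and C4 keeps its two hydrogens.

Barriers from the reactant at its lowest located minimum, in electronic energy, in the gas phase, on geometries optimised at B3LYP-D3(BJ)/def2-SVP. The barrier of this step: 53.4 kcal/mol at M06-2X/def2-TZVP; 54.1 kcal/mol at ωB97M-V/def2-TZVP; the move, +0.7 kcal/mol. That move has a median of +0.5 kcal/mol in its class (55 steps computed alike) and runs from +0.1 kcal/mol to +1.0 kcal/mol in eight of ten: this step lies inside that span. Between M06-2X/def2-TZVP and ωB97M-V/def2-TZVP the class's median move is small, +0.5 kcal/mol: on a next step of this class computed alike it is the allowance that counts: 0.5 kcal/mol around the barrier at M06-2X/def2-TZVP with the median added, as in eight of ten or more of these steps. For this step too the sum came within the allowance: 53.9 kcal/mol, 0.2 kcal/mol from its barrier at ωB97M-V/def2-TZVP; with nothing added the two barriers lie 0.7 kcal/mol apart; this step is one of the 55 steps counted.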